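The question is how the step `O=C/[C:4](=[CH:1]\CCCC[CH:2]=[CH2:5])[CH:9]=[CH2:8]>>O=C[C:4]1=[CH:9][CH2:8][CH2:5][C@@H:2]2CCCC[C@H:1]21` runs, bond by bond, and how high its barrier stands.

C4 carries the aldehyde group. C4 is doubly bonded to C1 and singly bonded to C9, and C9 is doubly bonded to the methylene end C8. Four methylene groups lead from C1 to C2, and C2 is doubly bonded to the methylene end C5. Two bonds form, C1-C2 and C8-C5. C1-C4, C9-C8 and C2-C5 each drop to a single bond, and C4-C9 rises to a double bond. The product as drawn holds two fused six-membered rings, and its aldehyde group stays on C4.

The step drawn here, read from left to right, is an intramolecular Diels-Alder reaction.

From the structures one would expect the aldehyde group to make C1 the electrophilic end of the diene system. The forecaster reasoned that C2 would be the nucleophilic end of the alkene (probably a mistake, as in a monoalkyl alkene that is normally the methylene end, here C5) and that the tether would hold C1 and C2 closest together. The forecaster expected C1-C2 to change before C8-C5. It expected both bonds to form in one event with no intermediate, a single stage. The forecaster reasoned that an alkene with no activating group would push the barrier up and that the tether would temper it. The forecaster judged that the transition state would be central, since the forming bonds would be long but the diene would be distorted towards the product.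

The transition state has the trans shape: the ring fusion at C1-C2 is trans. For the energies of this answer, the level is B3LYP-D3(BJ)/def2-SVP in the gas phase, the energies are given in electronic energy and a barrier is counted from the minimum at the reactant end of the path, unless something else is named. For the forming bonds, bond orders are Wiberg bond orders in the IAO basis.

The atoms to look at along the path are C1, C2, C8 and C5: once 23% of the stretch of the path in which the bonds change lies behind, the electronic energy at B3LYP-D3(BJ)/def2-SVP in the gas phase has come to 11.2 kcal/mol above the minimum at the reactant end of the path; C1-C2 measures 2.50 Å (bond order 0.12), C8-C5 measures 2.55 Å (0.11).

Where does the transition state lie? 47% of the stretch of the path in which the bonds change lies before the transition state. The blind forecast that the transition state would be central does not hold: the two forming bonds have made 34% of their change in bond order at the transition state, on average: by that measure (under 40% early, over 60% late) it is early; where it lies on the way, in per cent of the stretch, is another measure.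

Do the two forming bonds change together or one after the other? The blind forecast that C1-C2 would change before C8-C5 along the path does not hold: along the path C8-C5 and C1-C2 change together. In the calculation, C1-C2 reaches half of its change at 57% of the stretch of the path in which the bonds change, and C8-C5 reaches half of its change at 57% of that stretch.

How high is the barrier? The calculation puts it as a barrier of 21.6 kcal/mol at ωB97M-V/def2-TZVP//B3LYP-D3(BJ)/def2-SVP in the gas phase, in electronic energy, above the minimum at the reactant end of the path. The path's own figure is a barrier of 15.9 kcal/mol at B3LYP-D3(BJ)/def2-SVP in the gas phase, in electronic energy, above the minimum at the reactant end of the path. The blind forecast of 26.0 kcal/mol for the barrier in electronic energy above the minimum at the reactant end of the path at B3LYP-D3(BJ)/def2-SVP in the gas phase lies 10.1 kcal/mol over the calculated value.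

As for the course of the path, the blind forecast that the path would run in one stage holds: the path has a single stage.

Now to C1, C2, C8 and C5 again: once 75% of the stretch of the path in which the bonds change lies behind, the electronic energy at B3LYP-D3(BJ)/def2-SVP in the gas phase has come to 0.7 kcal/mol above the minimum at the reactant end of the path; C1-C2 measures 1.97 Å (bond order 0.75), C8-C5 measures 1.94 Å (0.79).

The point at 75% of that stretch is not the path's end: its energy stands 39.4 kcal/mol above the minimum at the product end of the path. For the whole step the calculation finds a -38.7 kcal/mol reaction energy at B3LYP-D3(BJ)/def2-SVP in the gas phase, in electronic energy, between the minima at the two ends of the path.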